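`COC(=O)c1ccc(S[C:2]([O:8][CH2:4][CH:9]=[CH2:6])=[S:1])cc1>>COC(=O)c1ccc(S[C:2](=[O:8])[S:1][CH2:6][CH:9]=[CH2:4])cc1`

`O=[N+]([O-])c1cccc(S[C:2]([O:8][CH2:4][CH:9]=[CH2:6])=[S:1])c1>>O=[N+]([O-])c1cccc(S[C:2](=[O:8])[S:1][CH2:6][CH:9]=[CH2:4])c1`

The pair shown is made of two reactions of a single class: each time, from left to right as drawn, a [3,3] rearrangement of an O-allylic thiono compound to the S-allylic thiolo compound, drawn as one step.

The single change from the left-hand to the right-hand structure of each reaction is the attachment of the allylic unit: it is bonded through C4 to O8 on the left-hand side and through C6 to S1 on the right-hand side. On the left-hand side of the 4-(methoxycarbonyl)phenyl member and of the 3-nitrophenyl member, C2 carries S1 by a double bond and O8 by a single bond, and it also bears an unlabelled sulfur atom joined to the aryl ring. On the right-hand side, C2 carries O8 by a double bond and S1 by a single bond. In both reactions S1-C6 is a new bond and O8-C4 is lost. C2-O8 rises to a double bond and S1-C2 drops to a single bond; in the allylic unit, C4-C9 rises to a double bond and C9-C6 drops to a single bond. The changed group is the aryl ring on the unlabelled sulfur. Counted from the ring carbon joined to that sulfur, the 4-(methoxycarbonyl)phenyl member has a methoxycarbonyl group at ring position four, and the 3-nitrophenyl member has a nitro group at ring position three. On each side the ring stands two bonds from C2, joined to it through the unlabelled sulfur, and its substituent stands further off.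

One definition serves both members: right-hand side less left-hand side, taken between the reactant and the product, each at its lowest located minimum; two reaction energies within 1.0 kcal/mol of each other are too close to call; otherwise the more negative one is named as the lower; at neither level is a structure relaxed again: reactants and products stand as optimised at B3LYP-D3(BJ)/def2-SVP; the four reaction energies are electronic energies, computed for the gas phase. The 4-(methoxycarbonyl)phenyl member has a reaction energy of -12.4 kcal/mol at B3LYP-D3(BJ)/def2-SVP, the 3-nitrophenyl member one of -13.2 kcal/mol: a difference of 0.8 kcal/mol, too close to call. At ωB97M-V/def2-TZVP the reaction energy of the 4-(methoxycarbonyl)phenyl member is -13.4 kcal/mol and that of the 3-nitrophenyl member -14.9 kcal/mol; the two differ by 1.5 kcal/mol, with the 3-nitrophenyl member the lower. The 3-nitrophenyl member's reaction energy less the 4-(methoxycarbonyl)phenyl member's equals the energy of an exchange on paper, in which the 3-nitrophenyl member's reaction runs forwards and the 4-(methoxycarbonyl)phenyl member's backwards. Putting ωB97M-V/def2-TZVP in place of B3LYP-D3(BJ)/def2-SVP shifts the 4-(methoxycarbonyl)phenyl member's reaction energy by -1.0 kcal/mol and the 3-nitrophenyl member's by -1.7 kcal/mol; the difference between the two changes by 0.7 kcal/mol, from -0.8 kcal/mol to -1.5 kcal/mol. From 135 reactions of this class 155 pairs were formed and counted: the median sizes are 1.5 kcal/mol for the shift of a reaction energy and 0.4 kcal/mol for the change of a difference; in eight pairs out of ten the change stays at 0.7 kcal/mol or less; a lower member can be named at B3LYP-D3(BJ)/def2-SVP in 72 pairs: at ωB97M-V/def2-TZVP the same member is lower in 58, the other in none, and the call is too close in 14; the pairs counted for the class include this pair. Given a further pair from this class, estimate the difference at ωB97M-V/def2-TZVP by the one at B3LYP-D3(BJ)/def2-SVP; eight times out of ten the two lie within 0.7 kcal/mol; in 58 of the 72 ranked pairs the lower member stays the same; one reaction energy alone shifts by 1.5 kcal/mol in the median, at least double the 0.4 kcal/mol of a difference; what is measured is the change of level, not the error of either level. Carried over unchanged, this pair's difference would be off by 0.7 kcal/mol, within the 0.7 kcal/mol allowed; the call is too close at B3LYP-D3(BJ)/def2-SVP; at ωB97M-V/def2-TZVP the lower reaction energy belongs to the 3-nitrophenyl member.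

How often such an estimate holds was counted on some computed cases of the class; for further cases it may hold less often.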